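The forecaster could see the structures, the bonds that change, the level and the medium, and it could see no number of the calculation. The reaction before it was this: `C[N:8]=[N+:1]=[N-:9].c1coc([C:7]#[CH:2])n1>>C[n:8]1[n:1][n:9][c:7](-c2ncco2)[cH:2]1`.

The step drawn here, read from left to right, is a 1,3-dipolar cycloaddition of an azide to an alkyne.

Partner A is `C[N:8]=[N+:1]=[N-:9]`, which bears N1, N8 and N9, and partner B is `[CH:2]#[C:7]c1ncco1`, which bears C2 and C7. N8 bears the methyl group, C7 bears the oxazole ring, and C2 carries hydrogen. Two bonds form, N8-C2 and N9-C7. The product carries a five-membered ring of three nitrogens and two carbons.

How high should the barrier be? The forecaster reasoned that conjugation with the oxazole ring would lower the acceptor orbital of the alkyne. It thought that the azide would still have to bend. It also thought that the triple bond would have to distort toward the geometry of the ring. The forecaster concluded with one figure for the barrier, counted from a complex of the two partners.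

How long should the two new bonds be at the saddle point? The forecaster reasoned that conjugation would concentrate the acceptor orbital on C2. It mistook N9 for the more donating end of the azide, which is in fact the methyl-bearing N8, and it thought that N9 would be paired with the less receptive C7. The forecaster concluded that N8-C2 would form further along and that N9-C7 would trail, with a figure for each distance.

Where should the saddle point lie on the path? The forecaster reasoned that both bonds would still be short of their final lengths. It thought that the azide would already have bent considerably, and it concluded that the transition state would sit centrally between complex and product.

Now the calculation. The setting, unless another is named: electronic energy, B3LYP-D3(BJ)/def2-TZVP//B3LYP-D3(BJ)/def2-SVP, the gas phase, with a barrier measured from the complex of the two partners.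

How high is the climb? The barrier in electronic energy above the complex of the two partners in the gas phase, always with the saddle point and the minima on both sides as optimised at B3LYP-D3(BJ)/def2-SVP, comes to 20.2 kcal/mol at B3LYP-D3(BJ)/def2-SVP, 19.1 kcal/mol at B3LYP-D3(BJ)/6-31G(d), 24.7 kcal/mol at M06-2X/def2-TZVP, 23.8 kcal/mol at ωB97X-D/6-311+G(d,p) and 21.8 kcal/mol at B3LYP-D3(BJ)/def2-TZVP. The blind forecast of 21.0 kcal/mol for the barrier in electronic energy above the complex of the two partners at B3LYP-D3(BJ)/def2-TZVP//B3LYP-D3(BJ)/def2-SVP in the gas phase came out 0.8 kcal/mol too low, which counts as a hit.

What does the climb ask of each partner? The electronic distortion energy of partner A at B3LYP-D3(BJ)/def2-SVP in the gas phase, 15.5 kcal/mol, is larger than that of partner B, 9.1 kcal/mol. Against this stands an electronic interaction energy of -11.0 kcal/mol between the two distorted partners at the transition state at B3LYP-D3(BJ)/def2-SVP in the gas phase. Over the whole step the calculation has a reaction energy of -66.2 kcal/mol between the minima at the two ends of the path, in electronic energy at B3LYP-D3(BJ)/def2-TZVP//B3LYP-D3(BJ)/def2-SVP in the gas phase.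

How do the bonds move along the path? Along the path the bonds change in one stage.

What are the two distances at the saddle point? The optimised structure has an N8-C2 distance of 2.12 Å at the transition state. The forecast of 2.15 Å for N8-C2 came out 0.03 Å too long, which counts as a hit. For the other new bond it has an N9-C7 distance of 2.30 Å. The forecast of 2.30 Å for N9-C7 came out exactly right, which counts as a hit. Closure of the ring brings an N8-C2 distance of 1.35 Å at the product end of the path and an N9-C7 distance of 1.37 Å.

Has charge moved between the partners by the saddle point? Bond orders are Wiberg bond orders in the IAO basis and charges are IAO charges, at B3LYP-D3(BJ)/def2-SVP. Partner A has given up 0.07 e of charge at the transition state, and partner B has taken up 0.07 e of charge at the transition state.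

How far have the bonds come? The new bonds show N8-C2 with a bond order of 0.30 at the transition state and N9-C7 with a bond order of 0.25. The bonds of the azide and the alkyne show N8-N1 with a bond order of 1.45, N1-N9 with a bond order of 2.17 and C2-C7 with a bond order of 2.47. N8-C2 has covered 23% of the way to its product bond order, and N9-C7 has covered 19% of the way to its product bond order. On average the two forming bonds stand at 21% of their change in bond order. The blind forecast that the transition state would be central does not hold: this is an early transition state.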